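`CC[C:7](C)=[N+:6]=[N-:5].FC(F)C[C:2]#[CH:9]`

The forecaster thought first of the diazo carbon C7 in the left-hand structure. The step as drawn is `CC[C:7](C)=[N+:6]=[N-:5].FC(F)C[C:2]#[CH:9]>>CC[C@@:7]1(C)[N:6]=[N:5][CH:9]=[C:2]1CC(F)F`. The step drawn here, read from left to right, is a 1,3-dipolar cycloaddition of a diazo compound to an alkyne. Partner A is `CC[C:7](C)=[N+:6]=[N-:5]`, which bears N5, N6 and C7, and partner B is `[CH:9]#[C:2]CC(F)F`, which bears C2 and C9. C7 carries an ethyl and a methyl group, C2 carries the difluoroethyl chain, and C9 is the terminal alkyne carbon. Two bonds form, C7-C2 and N5-C9, C7-N6 drops to a single bond, C2-C9 drops to a double bond, and a five-membered ring closes through C7, N6, N5, C9 and C2.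

The forecaster reasoned that the two alkyl groups would make C7 a strongly nucleophilic end. It reasoned that the difluoromethyl group, one methylene away from C2, would lower the alkyne orbitals only mildly. The forecaster argued that joining C7 to C2 would put two substituted centres face to face and would raise the barrier. It also reasoned that bringing two molecules into one would add an entropic cost to the barrier. The forecaster concluded that C7-C2 would normally be the more advanced bond, but that the alkyl groups at that contact would push it out again. It expected two long bonds of similar length, with C7-C2 slightly shorter than N5-C9. The forecaster judged that both new bonds would stand far from their final lengths and that the alkyne would be bent only slightly; the transition state should then be early.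

In the calculation, the path runs in one stage, and the saddle point carries a single imaginary frequency of 422i cm-1. The optimised structure has C7-C2 measuring 2.30 Å at the transition state. The forecast of 2.30 Å for C7-C2 proved exactly right, which counts as a hit. The second new bond comes in with N5-C9 measuring 2.29 Å. The forecast of 2.38 Å for N5-C9 proved 0.09 Å too long, which counts as a hit. For scale, the product ring has C7-C2 measuring 1.51 Å at the product end of the path and N5-C9 measuring 1.43 Å.

Lengths are one ruler and electron sharing is another. By bond order is meant the Wiberg bond order in the IAO basis, by charge the IAO charge, at B3LYP-D3(BJ)/def2-SVP. The drawn multiple bonds stand at C2-C9 with a bond order of 2.57 at the transition state, C7-N6 with a bond order of 1.29 and N6-N5 with a bond order of 2.27. For the new bonds, C7-C2 stands at 27% of its change in bond order, and N5-C9 stands at 23% of its change in bond order. The two forming bonds have made 25% of their change in bond order on average. The blind forecast that the transition state would be early holds: the transition state is early. The step has a synchronicity of 0.92 at the transition state. On charge, partner A has given up 0.13 e of charge at the transition state, and partner B has taken up 0.13 e of charge at the transition state. On the orbitals, the gap from the HOMO of partner A to the LUMO of partner B at B3LYP-D3(BJ)/def2-SVP, 6.1 eV, is smaller than the gap from the HOMO of partner B to the LUMO of partner A at B3LYP-D3(BJ)/def2-SVP, 6.8 eV.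

Now the cost of getting there. Unless something else is named, an energy here is a free energy (harmonic, 1 atm) at ωB97M-V/def2-TZVP on geometries from B3LYP-D3(BJ)/def2-SVP in the gas phase and a barrier is counted from the separated molecules. Reshaping the diazo partner takes 15.1 kcal/mol of electronic energy to distort partner A into its transition-state shape at B3LYP-D3(BJ)/def2-SVP in the gas phase. The alkyne partner needs 9.7 kcal/mol of electronic energy to distort partner B into its transition-state shape at B3LYP-D3(BJ)/def2-SVP in the gas phase. Against these stands an electronic interaction energy of -15.4 kcal/mol between the two distorted partners at the transition state at B3LYP-D3(BJ)/def2-SVP in the gas phase. The 15.1 kcal/mol of electronic energy to distort partner A, the 9.7 kcal/mol of electronic energy to distort partner B and the electronic interaction energy of -15.4 kcal/mol between them add up to the barrier of 9.4 kcal/mol in electronic energy above the separated molecules at B3LYP-D3(BJ)/def2-SVP in the gas phase. For the whole step, the calculation has a -41.7 kcal/mol reaction energy in free energy (harmonic, 1 atm) between the separate, relaxed molecules of the two sides at ωB97M-V/def2-TZVP//B3LYP-D3(BJ)/def2-SVP in the gas phase. The climb itself, as a free energy, comes out as a 26.1 kcal/mol barrier in free energy (harmonic, 1 atm) above the separated molecules at ωB97M-V/def2-TZVP//B3LYP-D3(BJ)/def2-SVP in the gas phase. The blind forecast of 26.0 kcal/mol for the barrier in free energy (harmonic, 1 atm) above the separated molecules at ωB97M-V/def2-TZVP//B3LYP-D3(BJ)/def2-SVP in the gas phase proved 0.1 kcal/mol too low, which counts as a hit.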